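In `COC(=O)[C:6]1=[C:3](Br)[N:9](C)[C:7](=[O:8])[C:2]1=[O:1]>>COC(=O)[C:6](/[C:3](Br)=[N:9]/C)=[C:2]=[O:1].[C-:7]#[O+:8]`, two bonds have to break, N9-C7 and C7-C2, and none forms. The reactant holds a five-membered ring of C6, C3, N9, C7 and C2. C7 carries O8 as a carbonyl oxygen and stands between N9 and C2, so the two bonds to be broken are the two ring bonds of this one carbon. C2 carries O1, N9 carries the methyl group, C3 carries the bromine, and C6 carries the ester group. With both ring bonds at C7 broken, C7 and O8 leave as carbon monoxide, and the ring is open. The bonding of the open chain is then redrawn: N9-C3 rises to a double bond, C2-C6 rises to a double bond, and C6-C3 drops to a single bond. C7-O8 gains triple-bond character, drawn with a formal negative charge on C7 and a formal positive charge on O8. C3 keeps the bromine, and C6 keeps the ester group.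

As drawn, from left to right, this step is a loss of carbon monoxide from a pyrrole-2,3-dione to an imidoylketene.

The saddle point of this step and the minima on both sides were optimised at B3LYP-D3(BJ)/def2-SVP, and each other level named here is a single point on those geometries. How high is the barrier at the level of the geometry? What does the same saddle point give at PBE0-D3(BJ)/def2-SVP, and what at PBE0-D3(BJ)/def2-TZVP? What do the two sides of the reaction come to at each level, and how far apart do the barriers lie?

Unless something else is named, an energy here is an electronic energy at B3LYP-D3(BJ)/def2-SVP in the gas phase, and a barrier is counted from the reactant at its lowest located minimum. For this step, the calculation finds a barrier of 41.0 kcal/mol in electronic energy above the reactant at its lowest located minimum at B3LYP-D3(BJ)/def2-SVP in the gas phase. The single point at the second level in the series yields a barrier of 48.7 kcal/mol in electronic energy above the reactant at its lowest located minimum at PBE0-D3(BJ)/def2-SVP//B3LYP-D3(BJ)/def2-SVP in the gas phase. The third level in the series returns a barrier of 44.4 kcal/mol in electronic energy above the reactant at its lowest located minimum at PBE0-D3(BJ)/def2-TZVP//B3LYP-D3(BJ)/def2-SVP in the gas phase.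

Now the two sides of the reaction: the ring on the left, the open chain and carbon monoxide on the right. The level of the geometry gives a reaction energy in electronic energy between the separate, relaxed molecules of the two sides at B3LYP-D3(BJ)/def2-SVP in the gas phase that comes to 30.8 kcal/mol. The second level in the series yields a reaction energy in electronic energy between the separate, relaxed molecules of the two sides at PBE0-D3(BJ)/def2-SVP//B3LYP-D3(BJ)/def2-SVP in the gas phase that comes to 40.6 kcal/mol. The third level in the series returns a reaction energy in electronic energy between the separate, relaxed molecules of the two sides at PBE0-D3(BJ)/def2-TZVP//B3LYP-D3(BJ)/def2-SVP in the gas phase that comes to 33.1 kcal/mol.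

How far does each single point stand from the barrier at the level of the geometry? Going from B3LYP-D3(BJ)/def2-SVP to PBE0-D3(BJ)/def2-SVP//B3LYP-D3(BJ)/def2-SVP, in electronic energy in the gas phase, raises the barrier, counted from the reactant at its lowest located minimum, by 7.7 kcal/mol. In the same way, going from B3LYP-D3(BJ)/def2-SVP to PBE0-D3(BJ)/def2-TZVP//B3LYP-D3(BJ)/def2-SVP, in electronic energy in the gas phase, raises the barrier, counted from the reactant at its lowest located minimum, by 3.4 kcal/mol. Outside that comparison, ωB97M-V/def2-TZVP, which benchmarks usually find more accurate, gives this step a barrier of 39.6 kcal/mol and a reaction energy of +23.3 kcal/mol on the same geometries.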